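In `O=[C:8]([CH:6]=[N+:2]=[N-:1])[CH2:3]Cc1cccc(Cl)c1>>[N:1]#[N:2].O=[C:8]=[CH:6][CH2:3]Cc1cccc(Cl)c1`, C8 carries the carbonyl oxygen and C3, while its other neighbour C6 carries one hydrogen and the diazo group, with a formal positive charge on N2 and a formal negative charge on N1. C3 is a methylene carbon, and it bears a second methylene group that carries a benzene ring with one chlorine. The step drawn here, read from left to right, is a Wolff rearrangement. Read from the two sides of the equation, C6-N2 and C3-C8 break, C3-C6 forms, C8-C6 rises to a double bond and N1-N2 rises to a triple bond. N1 and N2 leave as dinitrogen, and C8 ends as the central carbon of a ketene.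

The forecaster pictured the loss of dinitrogen and the shift of C3 as one concerted pass. The forecaster mistakenly reasoned that conjugation with the carbonyl group would strengthen the carbon-nitrogen bond of the diazo group, when in fact it lowers the order of that bond while stabilising the molecule as a whole. The forecaster assumed that C3 would migrate without any special electronic push. The forecaster thought the chlorinated ring would only weakly perturb the migration. The forecaster expected the cost to lie largely in stretching C6-N2. The forecaster inferred a figure for the barrier from the heating that such decompositions were thought to need. Dinitrogen should be an extremely stable leaving molecule. The ketene should gain a strong cumulated carbon-carbon double bond in place of a weak carbon-nitrogen linkage. The forecaster thought the ketene itself would temper that gain. The forecaster concluded that the net change should be clearly downhill.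

The level is ωB97M-V/def2-TZVP//B3LYP-D3(BJ)/def2-SVP in the gas phase and the energies are given in electronic energy, unless something else is named; a barrier is counted from the reactant at its lowest located minimum. For the saddle point, the calculation gives a barrier of 34.3 kcal/mol in electronic energy above the reactant at its lowest located minimum at ωB97M-V/def2-TZVP//B3LYP-D3(BJ)/def2-SVP in the gas phase. The blind forecast of 30.0 kcal/mol for the barrier in electronic energy above the reactant at its lowest located minimum at ωB97M-V/def2-TZVP//B3LYP-D3(BJ)/def2-SVP in the gas phase lies 4.3 kcal/mol under the calculated value. Zero-point energy is the vibrational energy that a molecule keeps even at absolute zero. Adding this term yields a barrier of 30.5 kcal/mol in electronic energy with zero-point energy above the reactant at its lowest located minimum at ωB97M-V/def2-TZVP//B3LYP-D3(BJ)/def2-SVP in the gas phase. The next kind of energy brings a barrier of 31.3 kcal/mol in enthalpy above the reactant at its lowest located minimum at ωB97M-V/def2-TZVP//B3LYP-D3(BJ)/def2-SVP in the gas phase. Thermal terms then give a barrier of 28.9 kcal/mol in free energy (harmonic, 1 atm) above the reactant at its lowest located minimum at ωB97M-V/def2-TZVP//B3LYP-D3(BJ)/def2-SVP in the gas phase. A change of standard state gives a barrier of 28.9 kcal/mol in free energy (harmonic, 1 M) above the reactant at its lowest located minimum at ωB97M-V/def2-TZVP//B3LYP-D3(BJ)/def2-SVP in the gas phase. The treatment of the low modes brings a barrier of 29.5 kcal/mol in free energy (low modes after Grimme, 1 atm) above the reactant at its lowest located minimum at ωB97M-V/def2-TZVP//B3LYP-D3(BJ)/def2-SVP in the gas phase. With both changes in place, the calculation has a barrier of 29.5 kcal/mol in free energy (low modes after Grimme, 1 M) above the reactant at its lowest located minimum at ωB97M-V/def2-TZVP//B3LYP-D3(BJ)/def2-SVP in the gas phase.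

The same geometries can be carried to other levels: the barrier in electronic energy above the reactant at its lowest located minimum in the gas phase, always with the saddle point and the minima on both sides as optimised at B3LYP-D3(BJ)/def2-SVP, comes to 44.3 kcal/mol at B3LYP-D3(BJ)/def2-SVP, 37.3 kcal/mol at M06-2X/6-311+G(d,p), 43.4 kcal/mol at PBE0-D3(BJ)/def2-TZVP, 45.3 kcal/mol at ωB97X-D/def2-SVP and 34.3 kcal/mol at ωB97M-V/def2-TZVP. Set against B3LYP-D3(BJ)/def2-SVP, M06-2X/6-311+G(d,p)//B3LYP-D3(BJ)/def2-SVP lowers the barrier, counted from the reactant at its lowest located minimum, by 7.0 kcal/mol, both in electronic energy in the gas phase. Set against B3LYP-D3(BJ)/def2-SVP, PBE0-D3(BJ)/def2-TZVP//B3LYP-D3(BJ)/def2-SVP moves the barrier, counted from the reactant at its lowest located minimum, by 0.9 kcal/mol, which counts as about the same, both in electronic energy in the gas phase. Set against B3LYP-D3(BJ)/def2-SVP, ωB97X-D/def2-SVP//B3LYP-D3(BJ)/def2-SVP moves the barrier, counted from the reactant at its lowest located minimum, by 1.0 kcal/mol, which counts as about the same, both in electronic energy in the gas phase. Continuum models come last: going from the gas phase to a conductor-like polarizable continuum model of acetonitrile at B3LYP-D3(BJ)/def2-SVP, in electronic energy, lowers the barrier, counted from the reactant at its lowest located minimum, by 1.2 kcal/mol, and going from the gas phase to the SMD (solvation model based on density) continuum model of acetonitrile at B3LYP-D3(BJ)/def2-SVP, in electronic energy, moves the barrier, counted from the reactant at its lowest located minimum, by 0.5 kcal/mol, which counts as about the same. The second solvent is treated in the same two ways: going from the gas phase to a conductor-like polarizable continuum model of toluene at B3LYP-D3(BJ)/def2-SVP, in electronic energy, moves the barrier, counted from the reactant at its lowest located minimum, by 0.7 kcal/mol, which counts as about the same, and going from the gas phase to the SMD (solvation model based on density) continuum model of toluene at B3LYP-D3(BJ)/def2-SVP, in electronic energy, moves the barrier, counted from the reactant at its lowest located minimum, by 0.6 kcal/mol, which counts as about the same.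

The step has a reaction energy in electronic energy between the minima at the two ends of the path at ωB97M-V/def2-TZVP//B3LYP-D3(BJ)/def2-SVP in the gas phase that comes to -33.5 kcal/mol. It has a reaction energy in electronic energy between the minima at the two ends of the path at B3LYP-D3(BJ)/def2-SVP in the gas phase that comes to -23.8 kcal/mol. It also has a reaction energy in electronic energy between the separate, relaxed molecules of the two sides at ωB97M-V/def2-TZVP//B3LYP-D3(BJ)/def2-SVP in the gas phase that comes to -31.8 kcal/mol. The blind forecast of -30.0 kcal/mol for the reaction energy in electronic energy between the separate, relaxed molecules of the two sides at ωB97M-V/def2-TZVP//B3LYP-D3(BJ)/def2-SVP in the gas phase lies 1.8 kcal/mol over the calculated value and counts as a hit.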